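Student: What changes between the two sides of this step, and at which atoms?

Tutor: Let us begin with the groups at the reacting atoms, which the drawing gives directly: `Fc1ccc([C:6]#[CH:2])cc1.C[BH:3]C>>C[B:3](C)/[CH:2]=[CH:6]/c1ccc(F)cc1`. As drawn, from left to right, this step is a hydroboration of an alkyne by a free monomeric borane, boron and hydrogen adding to one side over four centres. On the left stand two molecules. The first is an alkyne whose triple bond runs between C2 and C6. C2 is its terminal carbon. C6 is the inner carbon, and it carries a benzene ring with a fluorine para to the triple bond. The second molecule is dimethylborane, in which B3 bears two methyl groups and the hydrogen H3. Keep H3 apart from the hydrogen already on C2: H3 is the one that comes from boron. On the right stands one molecule, an alkenylborane, with the dimethylboryl group on C2 and the fluorophenyl ring on C6. Two bonds are new on the product side: C2-B3, which joins boron to the terminal carbon, and C6-H3, which puts the hydrogen from boron on the inner carbon. One bond is gone, and that is B3-H3. C2-C6, a triple bond in the alkyne, drops to a double bond in the product. Across that double bond, the drawing places B3 and the fluorophenyl ring on opposite sides, with H3 on the same side as B3.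

For both reaction energies the reactant side's energy is taken off the product side's: a difference between the separate, relaxed molecules of the two sides; everything here is at B3LYP-D3(BJ)/def2-SVP in the gas phase, the geometries and harmonic frequencies too; in this class two molecules become one; each species counts as an ideal gas at 1 atm, 298.15 K. For this step the calculation gives a reaction energy of -55.8 kcal/mol in electronic energy and of -40.4 kcal/mol in free energy: its correction is +15.4 kcal/mol. The entropy term alone comes to +11.3 kcal/mol: the product is one molecule where two moved and turned freely, and that motion is now vibration; the rest of the correction, +4.1 kcal/mol, is zero-point energy and thermal enthalpy. Leaving the class aside and counting all 22,021 computed steps in which two molecules become one, none larger than 28 non-hydrogen atoms, the correction has a median of +18.1 kcal/mol, and four in five lie between +16.1 kcal/mol and +19.7 kcal/mol; without a class to go by, the estimate is the electronic reaction energy plus 18.1 kcal/mol, give or take 2.0 kcal/mol. The margin is too narrow for some kinds of joining, though, whose correction is only about 15 kcal/mol. Set apart as this class, 104 counted steps show a median correction of +15.4 kcal/mol, with +13.8 kcal/mol to +16.6 kcal/mol for four in five; this step lies inside that range. The class's rule gives a further step's reaction energy in free energy as its electronic reaction energy plus 15.4 kcal/mol, give or take 1.6 kcal/mol, as far as that range reaches from the median; it is the correction's spread that the margin measures: how accurate the reaction energy is at this level is another matter. Here the rule by the count of molecules yields -37.7 kcal/mol and the calculation -40.4 kcal/mol: a gap of 2.7 kcal/mol, outside that rule's margin of 2.0 kcal/mol. The class's rule on this step: -55.8 kcal/mol plus 15.4 kcal/mol gives -40.4 kcal/mol, which is the computed value to the tenth; on this step the class's rule is the closer of the two.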